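Which bonds change in this step, between which atoms, and how high is its barrier?

Let us start from the reaction as drawn: `CC(=O)[N-:7][N+:8](C)=[CH2:4].CO/[CH:6]=[CH:2]/C>>CO[C@H:6]1[N:7](C(C)=O)[N:8](C)[CH2:4][C@@H:2]1C`.

The step drawn here, read from left to right, is a 1,3-dipolar cycloaddition of an azomethine imine to an alkene.

Begin with the groups around the reacting atoms. In the azomethine imine, N7 carries the negative formal charge and an acetyl group. Its neighbour N8 carries the positive formal charge and a methyl group, and N8 is double-bonded to C4, a methylene end. In the alkene, C6 bears a methoxy group and one hydrogen, C2 bears a methyl group and one hydrogen, and these two groups are drawn trans across the double bond C2-C6.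

Two bonds form in this step: C4-C2 joins the methylene end to the methyl-bearing carbon, and N7-C6 joins the acylated nitrogen to the methoxy-bearing carbon. C4-N8 drops to a single bond, and C2-C6 drops to a single bond. The product is a neutral five-membered ring of two nitrogens and three carbons, with stereocentres at C2 and C6.

In this class two molecules meet at the saddle point; its barriers here are measured from the separated molecules, at B3LYP-D3(BJ)/def2-SVP, gas phase, on that level's own geometries and harmonic frequencies. No vibration is ever at rest; what all of them keep at absolute zero is the zero-point energy, and its change enters the barrier. The correction of +1.1 kcal/mol carries this step's electronic barrier, 5.3 kcal/mol, to the barrier with zero-point energy, 6.4 kcal/mol. 339 steps of the class are counted: their median correction is +1.6 kcal/mol, and four of five run from +1.2 kcal/mol to +1.8 kcal/mol; this step's correction lies under that range. The electronic barrier of a further step, raised by 1.6 kcal/mol, estimates the barrier with zero-point energy; the margin, 0.4 kcal/mol, was enough for at least four in five counted steps. Here: 5.3 kcal/mol plus 1.6 kcal/mol makes 6.9 kcal/mol, against 6.4 kcal/mol computed: 0.5 kcal/mol apart, outside the margin.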